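`FC(F)[C:5]#[N+:7][S-:2].CC[C:3](C1CC1)=[O:4]`

The bonds to make are C5-O4 and S2-C3, in this reaction: `FC(F)[C:5]#[N+:7][S-:2].CC[C:3](C1CC1)=[O:4]>>CC[C@:3]1(C2CC2)[S:2][N:7]=[C:5](C(F)F)[O:4]1`. As drawn, from left to right, this step is a 1,3-dipolar cycloaddition of a nitrile sulfide to a carbonyl group. The nitrile sulfide is a chain of three atoms, with C5 triple-bonded to N7 and N7 singly bonded to S2. N7 carries a formal positive charge and S2 a formal negative one. C5 also bears a difluoromethyl group. The partner is a ketone, with O4 double-bonded to C3, and C3 bears an ethyl group and a cyclopropyl group. Each new bond joins one end of the chain to one atom of the carbonyl group, and the product contains a five-membered ring of C3, S2, N7, C5 and O4. O4-C3 drops to a single bond. C5-N7, triple in the nitrile sulfide, is drawn double in the product. The product carries no formal charges. C3 now holds four different groups, the ethyl group, the cyclopropyl group, S2 and O4, and it is drawn as a stereocentre with one configuration. As its zero a barrier has the separated molecules; the structures are the gas-phase ones throughout, and a solvent model is laid on them in single-point calculations; the level is B3LYP-D3(BJ)/def2-SVP throughout, and the kind of energy is electronic. For this step a barrier of 3.3 kcal/mol in the gas phase stands beside one of 7.0 kcal/mol in a conductor-like polarizable continuum model of acetonitrile: a change of +3.7 kcal/mol. Looking at all 49 counted steps of this class, eight of ten shifts lie from +2.1 kcal/mol to +5.4 kcal/mol, around a median of +3.8 kcal/mol; this step belongs to those counted and lies within that span. With a further step of the class in view, add 3.8 kcal/mol to the value in the gas phase, and the result estimates that step's barrier in the conductor-like model of acetonitrile; the margin on that is 1.7 kcal/mol, the span's greatest distance from the median; what the margin covers is the shift's spread among the counted steps, not a model's error. Carried out on this step, the rule gives 3.3 kcal/mol plus 3.8 kcal/mol, that is 7.1 kcal/mol, while the conductor-like model of acetonitrile gives 7.0 kcal/mol; the gap, 0.1 kcal/mol, lies inside the margin; the barrier in the gas phase, left as it is, lies 3.7 kcal/mol from the value computed in the conductor-like model of acetonitrile.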